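`CC[c:7]1o[cH:6][cH:5][cH:9]1.N#Cc1cccc([CH:1]=[O:2])c1`

The two reactions differ in one group: the substituent on C7 is ethyl in `CC[c:7]1o[cH:6][cH:5][cH:9]1` and bromo in `Br[c:7]1o[cH:6][cH:5][cH:9]1`. Both react with the same aldehyde, `N#Cc1cccc([CH:1]=[O:2])c1`, and the ethyl reaction as drawn is `CC[c:7]1o[cH:6][cH:5][cH:9]1.N#Cc1cccc([CH:1]=[O:2])c1>>CC[C@:7]12O[C@H:6]([CH:5]=[CH:9]1)[C@@H:1](c1cccc(C#N)c1)[O:2]2`. In each case C6-C1 forms and C7-O2 forms, while C1-O2 drops to a single bond, C5-C9 rises to a double bond, C6-C5 drops to a single bond and C9-C7 drops to a single bond. The varied group stands directly on a reacting atom, C7, one end of the new bond C7-O2. The other new bond, C6-C1, forms at C6, which shares the ring oxygen with C7.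

What does the exchange of ethyl for bromo do to the barrier? Unless something else is named, an energy here is an electronic energy at ωB97M-V/def2-TZVP on geometries from B3LYP-D3(BJ)/def2-SVP in the gas phase and a barrier is counted from the separated molecules. In the calculation, going from the ethyl member to the bromo member raises the barrier in electronic energy above the separated molecules at ωB97M-V/def2-TZVP//B3LYP-D3(BJ)/def2-SVP in the gas phase by 3.0 kcal/mol, from 20.5 kcal/mol to 23.5 kcal/mol.

What do the two transition states look like? Charges are IAO charges and bond orders are Wiberg bond orders in the IAO basis, at B3LYP-D3(BJ)/def2-SVP. At each transition state the reacting atoms form an exo ring of six atoms. The group stands on C7. The next bond to ask about is C7-O2: how far has it come beside C6-C1? At the transition state of the ethyl member, C6-C1 is further along than C7-O2, and C6-C1 is further along than C7-O2 at the transition state of the bromo member. What charge does the substituted carbon itself carry at this point? The charge on C7 at the transition state of the bromo member, 0.22 e, is more negative than that at the transition state of the ethyl member, 0.33 e. How evenly do the two bonds change, and what of the other reacting atoms? For these measures, the two members are about the same in the mean share of their change in bond order that the two forming bonds have made, the charge on C6, the charge on C1, the charge on O2 and the synchronicity, all at the transition state. Where on the path do the two saddle points stand? The transition state is central in both members. And where does each step end? For the two products, the reaction energy in electronic energy between the separate, relaxed molecules of the two sides at ωB97M-V/def2-TZVP//B3LYP-D3(BJ)/def2-SVP in the gas phase for the ethyl member, 0.1 kcal/mol, and that for the bromo member, 1.0 kcal/mol, are about the same. A second pair of barriers closes the comparison: the barrier in electronic energy above the separated molecules at B3LYP-D3(BJ)/def2-SVP in the gas phase for the bromo member, 23.2 kcal/mol, is higher than that for the ethyl member, 20.3 kcal/mol.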